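A: The forecaster reasoned from the structures, the bonds that change, the level and the medium alone; it reasoned with no number of the calculation in view.

B: Then show me what it had.

A: The reaction as drawn is `Fc1cc(F)c[c:2]([S@@+:4]([CH2-:1])[CH2:9][CH3:3])c1>>Fc1cc(F)c[c:2]([S:4][CH3:1])c1.[CH2:9]=[CH2:3]`.

B: Read it for me.

A: C1 is the carbon with the formal negative charge, and S4 is the sulfur with the formal positive charge. S4 carries an ethyl group through C9, and C3 at the end of that group bears H3. The third group on S4 is a difluorophenyl ring, bonded through C2.

B: And what changes?

A: H3-C1 forms, while H3-C3 and C9-S4 break. C3-C9 rises to a double bond.

B: What do we call the step?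

A: As drawn, from left to right, this step is an alpha',beta elimination of a free sulfonium ylide over five centres, the ylide carbon taking the beta hydrogen, giving an alkene and a sulfide.

B: How did the forecaster picture it?

A: The forecaster pictured one concerted loop of electrons running over C1, S4, C9, C3 and H3. It reasoned that the hydrogen transfer and the cleavage of C9-S4 would both be incomplete at the saddle point.

B: And the height of the barrier?

A: The forecaster argued that an ylide collapsing into two neutral molecules would have a strong driving force. It thought the difluorophenyl ring should stabilise C1 somewhat. That should make C1 a weaker base and raise the barrier a little. It guessed a single figure for the barrier from this.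

B: Which distances did it commit to?

A: The forecaster expected a clear stretch of C9-S4 at the saddle point. It expected H3-C3 to lengthen by less, with H3 still closer to C3 than to C1.

B: And where on the path would the saddle point lie?

A: The forecaster reasoned that the driving force would pull it toward the reactant side. It reasoned that bending the ethyl group and stretching C9-S4 should keep it from lying very near that side. The forecaster concluded that the transition state would be central.

B: Now the calculation. How high is the climb?

A: What follows is electronic energy at ωB97M-V/def2-TZVP on geometries from B3LYP-D3(BJ)/def2-SVP in the gas phase, with each barrier counted from the minimum at the reactant end of the path, wherever nothing else is named. The barrier in electronic energy above the minimum at the reactant end of the path in the gas phase, always with the saddle point and the minima on both sides as optimised at B3LYP-D3(BJ)/def2-SVP, comes to 12.6 kcal/mol at B3LYP-D3(BJ)/def2-SVP, 13.7 kcal/mol at B3LYP/6-31G(d), 17.9 kcal/mol at ωB97X-D/6-311+G(d,p), 16.8 kcal/mol at ωB97X-D/def2-SVP and 21.0 kcal/mol at ωB97M-V/def2-TZVP. The blind forecast of 24.0 kcal/mol for the barrier in electronic energy above the minimum at the reactant end of the path at ωB97M-V/def2-TZVP//B3LYP-D3(BJ)/def2-SVP in the gas phase was 3.0 kcal/mol too high.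

B: And the energy of the whole step?

A: The step comes with a reaction energy that comes to -30.4 kcal/mol between the minima at the two ends of the path, in electronic energy at ωB97M-V/def2-TZVP//B3LYP-D3(BJ)/def2-SVP in the gas phase.

B: What does the saddle point look like?

A: The optimised structure has a single imaginary frequency of 435i cm-1. Along the path the bonds change in one stage.

B: Which bond carries the motion?

A: H3-C1 makes up 75% of the stretching of the three forming and breaking bonds in the imaginary mode.

B: What about H3-C3?

A: The computed structures have H3-C3 at 1.10 Å at the reactant end of the path and H3-C3 at 1.21 Å at the transition state. The forecast of 1.35 Å for H3-C3 was 0.14 Å too long.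

B: And C9-S4?

A: This bond stands at C9-S4 at 1.86 Å at the reactant end of the path and C9-S4 at 2.30 Å at the transition state. The forecast of 2.25 Å for C9-S4 was 0.05 Å too short, which counts as a hit.

B: And H3-C1?

A: H3-C1 at the transition state, 1.75 Å, is longer than H3-C3, 1.21 Å, and the path closes with H3-C1 at 1.10 Å at the product end of the path.

B: Where has the charge gone?

A: Bond orders are Wiberg bond orders in the IAO basis and charges are IAO charges, at B3LYP-D3(BJ)/def2-SVP. C1 carries -0.81 e on C1 at the reactant end of the path and then -0.65 e on C1 at the transition state. S4 bears 0.75 e on S4 at the reactant end of the path and then 0.51 e on S4 at the transition state.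

B: And the bond orders?

A: The saddle point carries H3-C1 with a bond order of 0.25, H3-C3 with a bond order of 0.70 and C9-S4 with a bond order of 0.44.

B: As a share of the whole change?

A: H3-C3 has made 26% of its change in bond order. C9-S4 has made 49% of its change in bond order.

B: And all three at once?

A: The three forming and breaking bonds have made 34% of their change in bond order on average. The blind forecast that the transition state would be central does not hold: the saddle point is early.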